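Start with what the forecaster had on its desk: the two structures, the bonds that change, the level and the medium. It had no energy, no length and no charge from the calculation. You stand in the same place now, so look at the drawing with me. Here is the step: `CCC/[C:6](C)=[S+:2]/[O-:5].C[C:3]#[C:7]Br>>CCC[C@:6]1(C)[S:2][O:5][C:7](Br)=[C:3]1C`. As drawn, from left to right, this step is a 1,3-dipolar cycloaddition of a sulfine (a thiocarbonyl oxide) to an alkyne. Partner A is `CCC/[C:6](C)=[S+:2]/[O-:5]`, which bears S2, O5 and C6, and partner B is `C[C:3]#[C:7]Br`, which bears C3 and C7.

What can you read off the drawing? C6 carries a methyl group and a propyl group, S2 bears the formal positive charge and O5 the formal negative one. On partner B, C3 carries a methyl group and C7 carries the bromine. Two bonds form, C6-C3 and O5-C7, the C6-S2 double bond drops to a single bond, and the drawn product has a five-membered ring of C6, S2, O5, C7 and C3, with a double bond between C7 and C3.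

How high would the barrier be? The forecaster reasoned that neither partner was strongly polarized. It thought the alkyne only weakly activated. It expected the two alkyl groups on C6 to add slightly to the barrier. The forecaster expected a barrier typical for two partners of that kind.

And the lengths at the saddle point? The forecaster reasoned that carbon-carbon pairing should set the pace in additions of this sort. It expected C6-C3 to be slightly shorter than O5-C7.

What about the look of the saddle point? The forecaster reasoned that both forming bonds would still be distant from their final lengths. It expected the alkyne to be only partly bent at that point. It concluded that the transition state would be central.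

Now let the calculation speak. It locates a saddle point with a single imaginary frequency of 415i cm-1, and the path runs in one stage.

Begin with the orbitals of the two partners. The calculation has the HOMO of partner A at -6.3 eV at B3LYP-D3(BJ)/def2-SVP and the LUMO of partner B at 0.3 eV at B3LYP-D3(BJ)/def2-SVP. For the opposite pairing it has the HOMO of partner B at -6.9 eV at B3LYP-D3(BJ)/def2-SVP and the LUMO of partner A at -1.7 eV at B3LYP-D3(BJ)/def2-SVP. Which gap is the narrow one? The gap from the HOMO of partner B to the LUMO of partner A at B3LYP-D3(BJ)/def2-SVP, 5.2 eV, is smaller than the gap from the HOMO of partner A to the LUMO of partner B at B3LYP-D3(BJ)/def2-SVP, 6.6 eV.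

Energy comes next. Energies are given in electronic energy at ωB97M-V/def2-TZVP//B3LYP-D3(BJ)/def2-SVP in the gas phase, unless something else is named, and a barrier is counted from the complex of the two partners. What does each partner pay to take up its shape at the saddle point? The electronic distortion energy of partner A at B3LYP-D3(BJ)/def2-SVP in the gas phase, 14.5 kcal/mol, and that of partner B, 14.4 kcal/mol, are about the same. Once distorted, the two partners meet with an electronic interaction energy of -11.2 kcal/mol between the two distorted partners at the transition state at B3LYP-D3(BJ)/def2-SVP in the gas phase. And how high is the barrier itself? On the geometries optimised at B3LYP-D3(BJ)/def2-SVP, the saddle point's and those of the minima on both sides, the barrier in electronic energy above the complex of the two partners in the gas phase comes to 22.6 kcal/mol at B3LYP-D3(BJ)/def2-SVP, 24.7 kcal/mol at B3LYP/6-31G(d), 27.6 kcal/mol at PBE0-D3(BJ)/def2-TZVP, 33.1 kcal/mol at ωB97X-D/def2-TZVP and 30.3 kcal/mol at ωB97M-V/def2-TZVP. On the height of the climb, the blind forecast of 19.0 kcal/mol for the barrier in electronic energy above the complex of the two partners at ωB97M-V/def2-TZVP//B3LYP-D3(BJ)/def2-SVP in the gas phase lies 11.3 kcal/mol under the calculated value. Past the saddle point, the path ends with a reaction energy in electronic energy between the minima at the two ends of the path at ωB97M-V/def2-TZVP//B3LYP-D3(BJ)/def2-SVP in the gas phase that comes to -46.8 kcal/mol.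

Now go back to the saddle point and put a ruler on the forming bonds. In the optimised structure you find C6-C3 measuring 2.34 Å at the transition state. As for this distance, the forecast of 2.20 Å for C6-C3 is 0.14 Å shorter than the calculated value and counts as a hit. Turn to the oxygen contact, where the geometry has O5-C7 measuring 2.10 Å. The forecast of 2.28 Å for O5-C7 is 0.18 Å longer than the calculated value. The guess that C6-C3 would be slightly shorter than O5-C7 does not hold: C6-C3 is the longer of the two.

How far have the bonds travelled at this point? The charges are IAO charges and the bond orders are of Wiberg's kind, in the IAO basis, at B3LYP-D3(BJ)/def2-SVP. The forming bonds stand at a C6-C3 bond order of 0.29 at the transition state and an O5-C7 bond order of 0.31. Elsewhere in the ring you read a C6-S2 bond order of 1.31, a C3-C7 bond order of 2.40 and an S2-O5 bond order of 1.14. C6-C3 has made 30% of its change in bond order, and O5-C7 has made 29% of its change in bond order. The two forming bonds have made 29% of their change in bond order on average, with a synchronicity of 0.97 at the transition state. The blind forecast that the transition state would be central does not hold: the transition state is early.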